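A forecaster working from the drawing alone could see the structures and the bonds that change, and could see no energy, no distance and no bond order from the calculation. The step is drawn as `CC(C)(C)[C:1]1=[CH:7][C@H:4]2[N:10]=[N:6][C@:8]1(C)[N:2]=[N:3]2>>CC(C)(C)[c:1]1[c:8](C)[n:6][n:10][cH:4][cH:7]1.[N:3]#[N:2]`. The step drawn here, read from left to right, is a retro-Diels-Alder loss of dinitrogen from the bicyclic adduct of an azine and an alkyne. In the reactant C4 and C8 are bridgehead atoms, and three two-atom bridges join them: the C1-C7 double bond and the two azo units, N2-N3 and N10-N6. C1 carries the tert-butyl group, C8 carries a methyl group, and C4 and C7 each carry one hydrogen. C8 has no hydrogen: its four neighbours are C1, N2, N6 and the methyl carbon, while C4 is a methine carbon bonded to C7, N3 and N10. Two bonds break as drawn, C8-N2 and N3-C4, and the N2-N3 unit ends as the triple bond of dinitrogen, `N#N`. What stays behind is `Cc1nnccc1C(C)(C)C`, with a six-membered ring that holds two adjacent nitrogen atoms and bears the tert-butyl group and the methyl group.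

The forecaster reasoned that making an aromatic ring and a dinitrogen molecule from a bicyclic skeleton would supply a very large driving force. The forecaster inferred a definite height for the barrier from that driving force. A loss of dinitrogen with so much to gain should reach its transition state early. The two breaking bonds should then be stretched only modestly at that point. The forecaster judged that the quaternary carbon C8 would support partial positive and radical character better than the methine carbon C4. The C8-N2 bond should accordingly be the longer of the two at the transition state. The forecaster inferred a separate distance for each bond from these arguments.

For the numbers that now come in, unless something else is named, an energy here is an electronic energy at ωB97X-D/def2-TZVP on geometries from B3LYP-D3(BJ)/def2-SVP in the gas phase and a barrier is counted from the reactant at its lowest located minimum. By bond order is meant the Wiberg bond order in the IAO basis, by charge the IAO charge, at B3LYP-D3(BJ)/def2-SVP. The energy of the whole step enters here, as a reaction energy that comes to -61.2 kcal/mol between the separate, relaxed molecules of the two sides, in electronic energy at ωB97X-D/def2-TZVP//B3LYP-D3(BJ)/def2-SVP in the gas phase. Next is the height of the path between the two sides. For the step as drawn, the calculation gives a barrier of 2.0 kcal/mol above the reactant at its lowest located minimum, in electronic energy at ωB97X-D/def2-TZVP//B3LYP-D3(BJ)/def2-SVP in the gas phase. The blind forecast of 12.0 kcal/mol for the barrier in electronic energy above the reactant at its lowest located minimum at ωB97X-D/def2-TZVP//B3LYP-D3(BJ)/def2-SVP in the gas phase turned out 10.0 kcal/mol too high.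

The geometry at the top of that climb comes next. Take C8-N2: the path starts from a C8-N2 distance of 1.53 Å at the reactant end of the path and reaches a C8-N2 distance of 1.70 Å at the transition state. The forecast of 2.15 Å for C8-N2 turned out 0.45 Å too long. Now the bond at the methine carbon: the path starts from an N3-C4 distance of 1.52 Å at the reactant end of the path and reaches an N3-C4 distance of 1.67 Å at the transition state. The forecast of 2.05 Å for N3-C4 turned out 0.38 Å too long. Set side by side, C8-N2 at the transition state, 1.70 Å, and N3-C4, 1.67 Å, are about the same.

Bond orders take the same structure further. The two breaking bonds stand with C8-N2 with a bond order of 0.70 at the transition state and N3-C4 with a bond order of 0.72. The unit leaving as dinitrogen has N2-N3 with a bond order of 2.19. Around C8 the structure shows C8-N6 with a bond order of 1.02 and C8-C1 with a bond order of 1.06. Around C4 it shows C4-N10 with a bond order of 1.03 and C4-C7 with a bond order of 1.09. The two bonds drawn double in the reactant's remaining ring have N10-N6 with a bond order of 1.83 and C1-C7 with a bond order of 1.71. The path has a single stage, and along the path C8-N2 and N3-C4 change together. How far along the path does the structure stand? C8-N2 has made 22% of its change in bond order at the transition state, and N3-C4 has made 21% of its change in bond order. C8-N2 and N3-C4 are about equally far along at the transition state. The blind forecast that the transition state would be early holds: the transition state is early.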